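`CC/[N:2]=[CH:8]/[CH:1]=[CH:4]\[O:9][Si:6](C)(C)C`

N2-Si6 has to be made and O9-Si6 has to be broken in `CC/[N:2]=[CH:8]/[CH:1]=[CH:4]\[O:9][Si:6](C)(C)C>>CC[N:2](/[CH:8]=[CH:1]\[CH:4]=[O:9])[Si:6](C)(C)C`. The step drawn here, read from left to right, is a 1,5-shift of a silyl group from oxygen to nitrogen. The reactant is an open chain of five atoms, N2, C8, C1, C4 and O9, with an imine at one end and a silyl enol ether at the other. N2 carries an ethyl group and is double-bonded to C8. C8 bears one hydrogen and is singly bonded to C1. C1 and C4 each bear one hydrogen and share a double bond, and C4 holds O9. O9 carries the trimethylsilyl group, in which Si6 bears three methyl groups. In the step, N2-Si6 forms and O9-Si6 breaks. Along the chain, N2-C8 drops to a single bond, C8-C1 rises to a double bond, C1-C4 drops to a single bond and C4-O9 rises to a double bond. In the product, N2 bears the ethyl group, the trimethylsilyl group and C8, and C4 is an aldehyde carbon with O9 as its oxygen. Barriers from the reactant at its lowest located minimum, in electronic energy, in the gas phase, on geometries optimised at B3LYP-D3(BJ)/def2-SVP. The barrier of this step: 13.4 kcal/mol at M06-2X/def2-TZVP; 12.3 kcal/mol at ωB97M-V/def2-TZVP; the move, -1.1 kcal/mol. Its class, 64 steps computed alike, has a median of -1.2 kcal/mol for that change, with eight of ten from -1.8 kcal/mol to -0.7 kcal/mol: this step lies inside that span. For a next step computed alike expect the barrier at ωB97M-V/def2-TZVP within 0.6 kcal/mol of its barrier at M06-2X/def2-TZVP plus the class's median: of the steps counted, eight of ten or more bear that out. With nothing added this step's barriers at M06-2X/def2-TZVP and at ωB97M-V/def2-TZVP lie 1.1 kcal/mol apart; adding the median gives 12.2 kcal/mol and leaves 0.1 kcal/mol: within the allowance. This step belongs to the 64 steps counted.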